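Take the bonds that have to be made and broken, with the atoms labelled here: `C/[N+:2]([CH2-:9])=[CH:3]/[C:10](C)=[O:6].Br[C:5]#[CH:8]>>C[N:2]1[CH2:9][CH:8]=[C:5](Br)[C@H:3]1[C:10](C)=[O:6]`. The step drawn here, read from left to right, is a 1,3-dipolar cycloaddition of an azomethine ylide to an alkyne. What are the two molecules on the left? The ylide `[CH2-:9]/[N+:2](C)=[CH:3]\[C:10](C)=[O:6]` has a nitrogen, N2, that carries a methyl group and a formal plus charge. N2 has a double bond to C3 and a single bond to C9, a methylene end with a formal minus charge. C3 bears one hydrogen and an acetyl group, whose carbonyl is C10 and O6. The alkyne `[CH:8]#[C:5]Br` has the bromine on C5 and a hydrogen on C8. And the right side? The product `C[C:10](=[O:6])[C@@H:3]1[C:5](Br)=[CH:8][CH2:9][N:2]1C` is a neutral five-membered ring of N2, C9, C8, C5 and C3. Which bonds are new? C3-C5 forms, and C9-C8 forms. Which are gone? No atom leaves its partner here. The triple bond C5-C8 of the alkyne is a double bond in the ring, and the carbon-nitrogen double bond of the ylide is a single bond in the ring. What sits at the reacting atoms? C3 is a stereocentre carrying hydrogen, the acetyl group, N2 and C5, and C5 carries the bromine. C8 bears one hydrogen, and C9 bears two. The energies are electronic, in the gas phase; a reaction energy is the difference between the separate, relaxed molecules of the two sides; both levels are run on one set of geometries, from B3LYP-D3(BJ)/def2-SVP. From B3LYP-D3(BJ)/def2-SVP to B3LYP-D3(BJ)/def2-TZVP this step's reaction energy goes from -75.0 kcal/mol to -68.3 kcal/mol; that is a shift of +6.7 kcal/mol. In this class, with 482 steps counted, the shift has a median of +7.2 kcal/mol, eight of ten from +5.8 kcal/mol to +8.2 kcal/mol; this step, one of those counted, lies inside that span. For a further step in this class, add 7.2 kcal/mol to its reaction energy at B3LYP-D3(BJ)/def2-SVP to estimate the one at B3LYP-D3(BJ)/def2-TZVP, give or take 1.4 kcal/mol, that span's farthest reach from its median; that margin is on the change of level alone. Applied to this step, the rule turns -75.0 kcal/mol into -67.8 kcal/mol (plus 7.2 kcal/mol); at B3LYP-D3(BJ)/def2-TZVP the calculation gives -68.3 kcal/mol; the two values lie 0.5 kcal/mol apart, inside the margin.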